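Which bonds have to be made and broken in `COC(=O)[C:4]1=[C:3](c2cccc(Cl)c2)[CH2:1][S:2](=O)(=O)[CH2:7]1>>COC(=O)[C:4]([C:3](c1cccc(Cl)c1)=[CH2:1])=[CH2:7].O=[S:2]=O`?

The step drawn here, read from left to right, is a cheletropic loss of sulfur dioxide from a 3-sulfolene to a diene.

Two bonds break, C1-S2 and C7-S2, and both of them lead to the same sulfur atom. The drawing marks no new bond between atoms that start apart.

What is the molecule that loses these two bonds? It is a five-membered ring, built from C1, S2, C7, C4 and C3 in that order around the ring. S2 is the one ring atom that is not carbon, and it carries two oxygen atoms, each joined to it by a double bond. C1 and C7 flank the sulfur, and each is a methylene carbon with two hydrogens.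

What becomes of the carbon framework? C1-C3 rises to a double bond and C4-C7 rises to a double bond. The ring's double bond, C3-C4, drops to a single bond.

What sits on the inner carbons of the framework? C3 bears a chlorophenyl group, with the chlorine meta to the point of attachment. C4 bears a methyl ester group, bound through its carbonyl carbon.

What comes out on the right-hand side? One product is an open chain of four carbons, C1, C3, C4 and C7, with a methylene group at each end. The other is sulfur dioxide, made up of S2 and its two oxygen atoms.

As its zero a barrier has the reactant at its lowest located minimum; one level serves throughout, B3LYP-D3(BJ)/def2-SVP, and the energies are electronic; no structure was relaxed in a solvent model: each such model acts on the gas-phase geometries as they are.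

This step's barrier stands at 19.8 kcal/mol in the gas phase and at 21.2 kcal/mol in a conductor-like polarizable continuum model of toluene: a change of +1.4 kcal/mol.

In the class as counted, 494 steps, the shifts centre on a median of +0.7 kcal/mol, with eight of ten inside +0.1 kcal/mol to +1.2 kcal/mol; this step belongs to those counted and lies above that span.

When a further step of the class is taken up, to get the barrier in the conductor-like model of toluene, add 0.7 kcal/mol to the one in the gas phase, the margin being 0.6 kcal/mol, the farthest that the span runs from its median; what the margin covers is the shift's spread among the counted steps, not a model's error; the margin of this class is larger than half of its median shift (0.6 kcal/mol against 0.7 kcal/mol): in eight of ten counted steps the barrier shifts the same way, by +0.1 kcal/mol at one end and +1.2 kcal/mol at the other.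

Carried out on this step, the rule gives 19.8 kcal/mol plus 0.7 kcal/mol, that is 20.5 kcal/mol, while the conductor-like model of toluene gives 21.2 kcal/mol, a distance of 0.7 kcal/mol, outside the margin; with nothing added the gap would be 1.4 kcal/mol. On the same geometries the more reliable ωB97M-V/def2-TZVP gives this step a gas-phase barrier of 33.8 kcal/mol.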